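In `c12c(nc(O)c(O)n1)c(cc(c2)[N+](=O)[O-])CO[CH:5]C.N#C[CH:4]=[CH2:1]>>[C@H:5](OCc1c2nc(c(nc2cc([N+](=O)[O-])c1)O)O)(C)[CH2:1][CH:4]C#N`, the radical centre C5 carries a methyl group and an ether oxygen, and that oxygen is tied through a methylene group to a fused bicyclic ring with a nitro group and two hydroxy groups. Of the two alkene carbons, C4 bears the cyano group and C1 is a bare methylene end. What happens here is an attack of a carbon radical on an alkene bearing an acceptor group. C5-C1 forms and C1-C4 falls to a single bond, which leaves the radical centre on C4 in the product.

From these structures the forecaster reasoned that the oxygen lone pair and the methyl group would make the radical strongly nucleophilic. It reasoned that acrylonitrile would be an electron-poor partner with a low-lying acceptor orbital, and that attack at its open terminus should be favoured. Such a polar match should make the intrinsic barrier small. The forecaster reasoned that a sigma bond replacing a pi bond would make the step exothermic, so the transition state should be early. The forecaster also reasoned that acrylonitrile would lie against the large ring in the reactant pair, and that part of this binding would be lost at the transition state, which should add to the barrier.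

The optimised transition state has C5-C1 of length 2.32 Å in the transition state, against C5-C1 measuring 1.54 Å at the end of the path. The blind forecast of 2.33 Å for C5-C1 at the saddle point was 0.01 Å too long. For the alkene bond the computation finds C1-C4 at 1.33 Å at the reactant end of the path, C1-C4 measuring 1.36 Å at the saddle and C1-C4 measuring 1.49 Å at the product end.

Energies come next: values are gas-phase electronic energy, counted from the two partners' complex. Behind both geometries and energies stands OrbMol v2, a neural network potential. The calculation yields a barrier of 6.0 kcal/mol. On the height of the step, the blind forecast of 7.0 kcal/mol for the barrier lay 1.0 kcal/mol too high. The reaction as a whole comes to a -22.9 kcal/mol reaction energy, between the path's two minima. The start is one located arrangement of the partners, in one conformer, which need not be the lowest. The potential imitates ωB97M-V/def2-TZVPD.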